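Look at the drawing and take the groups around the reacting atoms: `c1c(c(O)ccc1C(=O)/[CH:7]=[CH:2]/c1c(C)cccc1)/N=N/c1ccc(S(N)(=O)=O)cc1.[CH:6]1=[CH:1][CH:3]=[CH:8]C1>>NS(=O)(c1ccc(cc1)/N=N/c1c(ccc(c1)C(=O)[C@@H:7]1[C@@H:8]2[CH:3]=[CH:1][C@H:6]([C@H:2]1c1ccccc1C)C2)O)=O`. C2 carries the ortho-methylphenyl group. C7 carries the ketone carbonyl, and the aryl ring on that carbonyl holds a hydroxyl group and an azo link to a ring with a sulfonamide group. In the cyclopentadiene, C6 and C8 are the ends of the diene, joined through a methylene carbon, with C1 and C3 between them. Which bonds must change? C2-C6 forms and C7-C8 forms. C2-C7, C6-C1 and C3-C8 drop to single bonds, and C1-C3 becomes a double bond. The reaction is a Diels-Alder reaction.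

What would you expect from these structures? The forecaster had the drawings, the changing bonds, the method and what was asked, and no number. The forecaster reasoned that the ketone on C7 should make C2 the main electrophilic site, so C2-C6 should be the shorter bond at the saddle point. It reasoned that the ortho-methylphenyl group should work against this. The forecaster expected conjugation of that ring with the alkene to be partly lost, and the ring should hinder the approach of C6. It concluded that the gap between the two bonds would be reduced, with C2-C6 remaining the shorter. For the barrier, the forecaster assumed that the ketone would remove part of the height expected for an unactivated alkene. It expected the aryl group on C2 to add some of that back, and contact between the cyclopentadiene and the large ring system should bring the barrier down again. The neural network potential OrbMol v2 yielded both geometries and energies. The potential was fitted to ωB97M-V with def2-TZVPD. Geometries and energies both carry a correction from a small network trained on similar steps at the potential's target DFT level.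

Now to the transition state: how long are the two forming bonds? The computed structure shows C2-C6 at 2.10 Å and C7-C8 at 2.30 Å at the saddle point. The forecast of 2.15 Å for C2-C6 ended up 0.05 Å too long. The forecast of 2.40 Å for C7-C8 turned out 0.10 Å too long.

GFN2-xTB provided charges and Wiberg bond orders. So how far has each bond changed at this saddle point? The computation returns a bond order of 0.37 for C2-C6 at the transition state and a bond order of 0.27 for C7-C8. The alkene link of the substrate has a bond order of 1.40 for C2-C7. In the cyclopentadiene ring you find a bond order of 1.43 for C6-C1, a bond order of 1.41 for C1-C3 and a bond order of 1.48 for C3-C8.

Which partner gives charge to which? The cyclopentadiene has given up electron density at the saddle point, and the substrate has taken up electron density at the transition state.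

How high is the barrier, then? Energies are gas-phase electronic energy, counted from the separated molecules. For this step you get an activation barrier of 11.8 kcal/mol. The blind forecast of 13.0 kcal/mol for the barrier was 1.2 kcal/mol too high. The barrier is that of one initial conformer.

And what about the product side? The step comes with a -26.3 kcal/mol reaction energy, between the separated, relaxed molecules of both sides. The carbonyl group on the alkene lies under the diene (endo), and the other approach is not told here.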